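`CC(=O)OCC[C:7]([C@H]1C(C)=C[C@@H]([OH:8])[C@H]2[C@H](O)[C@@H](C)CC[C@@H]21)=[O:5].[RuH:4]<-1<-2<-3<-4<-56(<-[cH]7[cH]5[cH]4[cH]3[cH]2[cH]17)<-[NH2:6]CC[N]6S(=O)(C)=[O:3]`

The bonds that form and break in this step lie around the ketone C7-O5 and the Ru4-N6 unit: `CC(=O)OCC[C:7]([C@H]1C(C)=C[C@@H]([OH:8])[C@H]2[C@H](O)[C@@H](C)CC[C@@H]21)=[O:5].[RuH:4]<-1<-2<-3<-4<-56(<-[cH]7[cH]5[cH]4[cH]3[cH]2[cH]17)<-[NH2:6]CC[N]6S(=O)(C)=[O:3]>>CC(=O)OCC[C@@H:7]([C@H]1C(C)=C[C@@H]([OH:8])[C@H]2[C@H](O)[C@@H](C)CC[C@@H]21)[OH:5].[Ru:4]<-1<-2<-3<-4<-56(<-[cH]7[cH]1[cH]2[cH]5[cH]3[cH]47)[N](S(C)(=O)=[O:3])CC[NH:6]6`. By the drawing, C7-H4 and O5-H6 form, and Ru4-H4 and N6-H6 break. The step is the reduction of a carbonyl group by a ruthenium hydride and the amine bound beside it. At the start Ru4 carries benzene and a mesylated ethylenediamine. The origin of both energies and geometries is OrbMol v2, which is a neural network potential. The two nitrogens of the diamine form a five-membered ring with Ru4, and the sulfonyl group sits on the nitrogen that is not N6. H4 is bonded to Ru4, and H6 is bonded to N6. The ketone carbon C7 carries a chain ending in an acetate and a fused carbocyclic ring system with methyl groups and hydroxyl groups. One of these hydroxyl groups bears H8, and O3 is a sulfonyl oxygen. The drawn end is a secondary alcohol at C7 beside an amido ruthenium complex.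

Do the partners stay together along the step? Do hydride and proton travel in one passage, or does an intermediate stand between them? Which hydrogen leads at the saddle point? Does H8 stay in contact with O3?

At the start and at the end the two drawn molecules lie together as a single complex. The path runs through to the alcohol, and it is less sure that no ion pair, with the hydride alone moved, lies on the way behind a saddle point of its own. No bond lengths are given for the start and the end, as too few were checked. The hydride still bridges metal and carbon at the saddle point, nearer to carbon, while the proton is on the move. C7-H4 is 1.26 Å in the transition state, and Ru4-H4 is 1.93 Å at the transition state. O5-H6 is 1.39 Å in the transition structure, and N6-H6 is 1.13 Å in the transition state. O5-C7 is 1.31 Å at the transition state, and Ru4-N6 measures 2.09 Å in the transition state. The angle Ru4-H4-C7 measures 150° at the transition state, and the angle N6-H6-O5 is 164° at the saddle point. H8···O3 stands at 2.0 Å in the transition structure, against 1.8 Å in the reactant form and 1.9 Å in the product form.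

OrbMol v2 imitates ωB97M-V/def2-TZVPD; a small network taught at this level on similar steps corrected the electronic energies. Zero-point energy is not part of the electronic energies, while a hydrogen moves in this step. Numbers mean gas-phase electronic energy, measured from the starting form. The step has a barrier of 31.7 kcal/mol. A single arrangement and conformer of the partners was followed, and a lower one is not ruled out. The step ends 10.2 kcal/mol above its start, and the profile gives 21.5 kcal/mol for the reverse step. Only this one step of the cycle was calculated.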